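`Cl[C:7]([CH:5]=[CH2:2])=[CH2:9].N#C[C:3]#[CH:1]`

Chlorine sits on C7, an inner carbon of the diene, and C7 also carries the methylene end C9. The cyano group sits on C3, the carbon of the triple bond that bears no hydrogen. C1 carries the hydrogen. I write the step down as drawn: `Cl[C:7]([CH:5]=[CH2:2])=[CH2:9].N#C[C:3]#[CH:1]>>N#C[C:3]1=[CH:1][CH2:9][C:7](Cl)=[CH:5][CH2:2]1`. As drawn, from left to right, this step is a Diels-Alder reaction with an alkyne as the dienophile.

Two bonds form, C2-C3 and C9-C1. C2-C5 and C7-C9 each drop to a single bond. C5-C7 rises to a double bond. C3-C1 ends as a double bond. The product holds a ring of six carbons, with chlorine on C7 and the cyano group on C3. At the saddle point the reacting atoms form a ring of six atoms.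

The saddle point and the minima on both sides were optimised at B3LYP-D3(BJ)/def2-SVP. Every other level here is a single point on those structures. So I have three questions. How high is the barrier at each level? What reaction energy goes with each level? By how much does each barrier differ from the one at the geometry's own level?

Here the level is B3LYP-D3(BJ)/def2-SVP in the gas phase, energies are told in electronic energy and a barrier is measured from the separated molecules, save where something else is named. For the geometry's own level, the calculation finds a barrier of 13.7 kcal/mol at B3LYP-D3(BJ)/def2-SVP in the gas phase, in electronic energy, above the separated molecules.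

I commit to an order now: one functional name after another, one basis set after another. The name of the geometry's own level on another basis set brings a barrier of 12.1 kcal/mol at B3LYP-D3(BJ)/6-31G(d)//B3LYP-D3(BJ)/def2-SVP in the gas phase, in electronic energy, above the separated molecules. The next name, on the basis set of the geometry's own level, brings a barrier of 17.9 kcal/mol at ωB97X-D/def2-SVP//B3LYP-D3(BJ)/def2-SVP in the gas phase, in electronic energy, above the separated molecules. A second basis set under that name yields a barrier of 19.1 kcal/mol at ωB97X-D/6-311+G(d,p)//B3LYP-D3(BJ)/def2-SVP in the gas phase, in electronic energy, above the separated molecules. A third yields a barrier of 19.8 kcal/mol at ωB97X-D/def2-TZVP//B3LYP-D3(BJ)/def2-SVP in the gas phase, in electronic energy, above the separated molecules. The remaining name comes with a barrier of 20.0 kcal/mol at ωB97M-V/def2-TZVP//B3LYP-D3(BJ)/def2-SVP in the gas phase, in electronic energy, above the separated molecules.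

Now the reaction energies, in the same order. I begin with a reaction energy of -68.8 kcal/mol at B3LYP-D3(BJ)/def2-SVP in the gas phase, in electronic energy, between the separate, relaxed molecules of the two sides. Next I write a reaction energy of -69.9 kcal/mol at B3LYP-D3(BJ)/6-31G(d)//B3LYP-D3(BJ)/def2-SVP in the gas phase, in electronic energy, between the separate, relaxed molecules of the two sides. The second name starts with a reaction energy of -75.8 kcal/mol at ωB97X-D/def2-SVP//B3LYP-D3(BJ)/def2-SVP in the gas phase, in electronic energy, between the separate, relaxed molecules of the two sides. Its second basis set brings a reaction energy of -70.2 kcal/mol at ωB97X-D/6-311+G(d,p)//B3LYP-D3(BJ)/def2-SVP in the gas phase, in electronic energy, between the separate, relaxed molecules of the two sides. Its third brings a reaction energy of -69.7 kcal/mol at ωB97X-D/def2-TZVP//B3LYP-D3(BJ)/def2-SVP in the gas phase, in electronic energy, between the separate, relaxed molecules of the two sides. The remaining name closes the series with a reaction energy of -68.8 kcal/mol at ωB97M-V/def2-TZVP//B3LYP-D3(BJ)/def2-SVP in the gas phase, in electronic energy, between the separate, relaxed molecules of the two sides.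

Now I set each barrier against the one at the geometry's own level, in that order again. I start with the other basis set under the same name: with B3LYP-D3(BJ)/def2-SVP as the reference, B3LYP-D3(BJ)/6-31G(d)//B3LYP-D3(BJ)/def2-SVP gives a barrier, counted from the separated molecules, that is 1.6 kcal/mol lower, in electronic energy in the gas phase. For the second name on the same basis set, with B3LYP-D3(BJ)/def2-SVP as the reference, ωB97X-D/def2-SVP//B3LYP-D3(BJ)/def2-SVP gives a barrier, counted from the separated molecules, that is 4.2 kcal/mol higher, in electronic energy in the gas phase. For its second basis set, with B3LYP-D3(BJ)/def2-SVP as the reference, ωB97X-D/6-311+G(d,p)//B3LYP-D3(BJ)/def2-SVP gives a barrier, counted from the separated molecules, that is 5.4 kcal/mol higher, in electronic energy in the gas phase. For its third, with B3LYP-D3(BJ)/def2-SVP as the reference, ωB97X-D/def2-TZVP//B3LYP-D3(BJ)/def2-SVP gives a barrier, counted from the separated molecules, that is 6.1 kcal/mol higher, in electronic energy in the gas phase. For the remaining name, with B3LYP-D3(BJ)/def2-SVP as the reference, ωB97M-V/def2-TZVP//B3LYP-D3(BJ)/def2-SVP gives a barrier, counted from the separated molecules, that is 6.3 kcal/mol higher, in electronic energy in the gas phase.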